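Which groups sit on the reacting atoms? In the reaction as drawn, `C[N:4]=[N+:9]=[N-:1].CC(=O)N[C:3](C)=[CH2:6]>>CC(=O)N[C@:3]1(C)[N:1]=[N:9][N:4](C)[CH2:6]1`, C3 carries a methyl group and the nitrogen of an acetamide group, while C6 is an unsubstituted methylene end. On the azide, N4 carries a methyl group, N9 is the central nitrogen and N1 is the free terminal one.

What changes between the two sides? As drawn, from left to right, this step is a 1,3-dipolar cycloaddition of an azide to an alkene. Two bonds form, N4-C6 and N1-C3. C6-C3 drops to a single bond, and so does N4-N9. The product holds a five-membered ring, and C3 becomes a quaternary stereocentre.

From the structures alone, how hard should the step be? The forecaster reasoned that the acetamide nitrogen would push electron density through the double bond into C6. It judged that the alkene should be a good match for the azide and that the barrier should lie below that of an unactivated olefin. Against that, the forecaster expected a cost for the approach to the disubstituted C3. The loss of conjugation between the nitrogen lone pair and the double bond should add a further cost.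

And the far end of the path? The forecaster reasoned that two new sigma bonds in exchange for two pi bonds should make the step exothermic. It expected the remaining nitrogen-nitrogen double bond and the lost conjugation to temper that.

How high is the barrier in the calculation? Here the level is ωB97M-V/def2-TZVP//B3LYP-D3(BJ)/def2-SVP in the gas phase, energies are told in electronic energy and a barrier is measured from the complex of the two partners, save where something else is named. The calculation arrives at a barrier that comes to 25.8 kcal/mol in electronic energy above the complex of the two partners at ωB97M-V/def2-TZVP//B3LYP-D3(BJ)/def2-SVP in the gas phase. The blind forecast of 17.0 kcal/mol for the barrier in electronic energy above the complex of the two partners at ωB97M-V/def2-TZVP//B3LYP-D3(BJ)/def2-SVP in the gas phase turned out 8.8 kcal/mol too low.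

What do other levels make of the same saddle point? With the saddle point and the minima on both sides kept as optimised at B3LYP-D3(BJ)/def2-SVP, the barrier in electronic energy above the complex of the two partners in the gas phase comes to 22.6 kcal/mol at B3LYP-D3(BJ)/def2-SVP, 24.4 kcal/mol at B3LYP-D3(BJ)/def2-TZVP, 24.3 kcal/mol at M06-2X/6-31G(d), 28.3 kcal/mol at ωB97X-D/def2-TZVP and 25.8 kcal/mol at ωB97M-V/def2-TZVP. Shift by shift, going from B3LYP-D3(BJ)/def2-SVP to B3LYP-D3(BJ)/def2-TZVP//B3LYP-D3(BJ)/def2-SVP, in electronic energy in the gas phase, raises the barrier, counted from the complex of the two partners, by 1.8 kcal/mol. Going from B3LYP-D3(BJ)/def2-SVP to M06-2X/6-31G(d)//B3LYP-D3(BJ)/def2-SVP, in electronic energy in the gas phase, raises the barrier, counted from the complex of the two partners, by 1.7 kcal/mol. Going from B3LYP-D3(BJ)/def2-SVP to ωB97X-D/def2-TZVP//B3LYP-D3(BJ)/def2-SVP, in electronic energy in the gas phase, raises the barrier, counted from the complex of the two partners, by 5.7 kcal/mol.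

Where does the step lead? The step ends with a -26.4 kcal/mol reaction energy in electronic energy between the minima at the two ends of the path at ωB97M-V/def2-TZVP//B3LYP-D3(BJ)/def2-SVP in the gas phase. The blind forecast of -28.0 kcal/mol for the reaction energy in electronic energy between the minima at the two ends of the path at ωB97M-V/def2-TZVP//B3LYP-D3(BJ)/def2-SVP in the gas phase turned out 1.6 kcal/mol too low, which counts as a hit. The same minima show a -19.3 kcal/mol reaction energy in electronic energy between the minima at the two ends of the path at B3LYP-D3(BJ)/def2-SVP in the gas phase.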